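Let me read the two molecules as drawn. The left one is `COC[NH2+:9][BH3-:6]`. Its nitrogen N9 carries a methoxymethyl group, an unnamed hydrogen, the named hydrogen H9 and the boron B6. So N9 has four neighbours and a formal plus charge. B6 is bonded to N9, H6 and two unnamed hydrogens. So B6 also has four neighbours, and it has a formal minus charge. The right one is `c1coc(C[CH:1]=[O:3])n1`. Its carbon C1 carries one hydrogen, a double bond to O3 and a methylene group. That methylene group links C1 to a five-membered ring with one oxygen and one nitrogen in it. The ring carbon that holds the methylene group stands between those two ring atoms.

Now the whole step: `COC[NH2+:9][BH3-:6].c1coc(C[CH:1]=[O:3])n1>>COC[NH:9][BH2:6].c1coc(C[CH2:1][OH:3])n1`. I see H9 move from N9 to O3, and H6 move from B6 to C1. The step drawn here, read from left to right, is a transfer of two hydrogens from an amine borane to a carbonyl group. Two bonds form, H9-O3 and H6-C1. Two break, H9-N9 and B6-H6. C1-O3 drops to a single bond. On the right of the arrow, the formal charges on N9 and B6 are gone.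

That settles the drawing. Now I follow the path, and I fix my conventions. Unless something else is named, an energy here is an electronic energy at B3LYP-D3(BJ)/def2-SVP in the gas phase and a barrier is counted from the complex of the two partners. The bond orders are of Wiberg's kind, in the IAO basis.

I keep my eye on H9 and H6 and on their four bonds. 26% of the way along the stretch of the path in which the bonds change, the electronic energy at B3LYP-D3(BJ)/def2-SVP in the gas phase lies 7.0 kcal/mol above the complex of the two partners; H9-O3 measures 1.65 Å (bond order 0.10), H6-C1 measures 1.81 Å (0.13), H9-N9 measures 1.04 Å (0.78), B6-H6 measures 1.25 Å (0.81).

Where does the transition state lie? The transition state is reached at 51% of the stretch of the path in which the bonds change. How high is it? The calculation gives a 10.7 kcal/mol barrier at B3LYP-D3(BJ)/def2-SVP in the gas phase, in electronic energy, above the complex of the two partners, beside a 14.4 kcal/mol barrier at ωB97M-V/def2-TZVP//B3LYP-D3(BJ)/def2-SVP in the gas phase, in electronic energy, above the complex of the two partners. How far have the four bonds changed by then? The four forming and breaking bonds have made 42% of their change in bond order at the transition state, on average: by that measure (under 40% early, over 60% late) it is central; where it lies on the way, in per cent of the stretch, is another measure. How do B6-H6 and H6-C1 stand against each other at that point? At the transition state, B6-H6 and H6-C1 are about equally far along. Do H9-O3 and H9-N9 change together or one after the other? Along the path H9-O3 and H9-N9 change together. Along the path the bonds change in one stage.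

Next I return to the atoms O3, C1, N9 and B6. 99% of the way along the stretch of the path in which the bonds change, the electronic energy at B3LYP-D3(BJ)/def2-SVP in the gas phase lies 8.2 kcal/mol below the complex of the two partners; H9-O3 measures 0.98 Å (bond order 0.79), H6-C1 measures 1.11 Å (0.89), H9-N9 measures 1.87 Å (0.08), B6-H6 measures 2.00 Å (0.05). The path goes on beyond the point at 99% of that stretch: the energy there is still 11.5 kcal/mol above the minimum at the product end of the path. For the whole step I have a -19.7 kcal/mol reaction energy at B3LYP-D3(BJ)/def2-SVP in the gas phase, in electronic energy, between the minima at the two ends of the path.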